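Two bonds have to be made in `CS(=O)(=O)[N:5]=[N+:9]=[N-:6].N#CC[CH:7]=[CH2:4]>>CS(=O)(=O)[N:5]1[N:9]=[N:6][C@@H:7](CC#N)[CH2:4]1`: N5-C4 and N6-C7, each a new bond between an end of the azide chain and a carbon of the alkene. N5 carries the methylsulfonyl group, C4 is the terminal methylene carbon, and C7 carries the cyanomethyl group. No atom leaves. N5-N9 drops to a single bond, and C4-C7 drops to a single bond. The drawn product holds a ring of five atoms: N5, N9, N6, C7 and C4.

The step drawn here, read from left to right, is a 1,3-dipolar cycloaddition of an azide to an alkene.

The saddle point of this step and the minima on both sides were optimised at B3LYP-D3(BJ)/def2-SVP. At that saddle point the reacting atoms form a ring of five atoms. Every other level named below is a single point on those geometries.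

Two questions stay open. How high is the barrier at each level, for this one saddle point? And how far does each single-point value stand from the value at the level of the geometry?

The level is B3LYP-D3(BJ)/def2-SVP in the gas phase, the energies are given in electronic energy and a barrier is counted from the separated molecules, unless something else is named. For the step as drawn, the calculation gives a 10.6 kcal/mol barrier at B3LYP-D3(BJ)/def2-SVP in the gas phase, in electronic energy, above the separated molecules.

The first single point yields a 15.0 kcal/mol barrier at B3LYP-D3(BJ)/def2-TZVP//B3LYP-D3(BJ)/def2-SVP in the gas phase, in electronic energy, above the separated molecules. The second computed value is a 16.3 kcal/mol barrier at M06-2X/6-311+G(d,p)//B3LYP-D3(BJ)/def2-SVP in the gas phase, in electronic energy, above the separated molecules. Third comes a 20.7 kcal/mol barrier at M06-2X/def2-TZVP//B3LYP-D3(BJ)/def2-SVP in the gas phase, in electronic energy, above the separated molecules. The fourth single point yields a 10.8 kcal/mol barrier at PBE0-D3(BJ)/def2-SVP//B3LYP-D3(BJ)/def2-SVP in the gas phase, in electronic energy, above the separated molecules.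

Now the reaction energies, taken in the order used for the barriers. The level of the geometry yields a reaction energy of -29.3 kcal/mol at B3LYP-D3(BJ)/def2-SVP in the gas phase, in electronic energy, between the separate, relaxed molecules of the two sides. The first single point yields a reaction energy of -21.8 kcal/mol at B3LYP-D3(BJ)/def2-TZVP//B3LYP-D3(BJ)/def2-SVP in the gas phase, in electronic energy, between the separate, relaxed molecules of the two sides. The second computed value is a reaction energy of -32.1 kcal/mol at M06-2X/6-311+G(d,p)//B3LYP-D3(BJ)/def2-SVP in the gas phase, in electronic energy, between the separate, relaxed molecules of the two sides. Third comes a reaction energy of -27.1 kcal/mol at M06-2X/def2-TZVP//B3LYP-D3(BJ)/def2-SVP in the gas phase, in electronic energy, between the separate, relaxed molecules of the two sides. The fourth single point yields a reaction energy of -36.8 kcal/mol at PBE0-D3(BJ)/def2-SVP//B3LYP-D3(BJ)/def2-SVP in the gas phase, in electronic energy, between the separate, relaxed molecules of the two sides.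

The second question remains, and the barriers return in their original order. For the first single point, set against B3LYP-D3(BJ)/def2-SVP, B3LYP-D3(BJ)/def2-TZVP//B3LYP-D3(BJ)/def2-SVP raises the barrier, counted from the separated molecules, by 4.4 kcal/mol; both barriers are in electronic energy in the gas phase. Turning to the second, set against B3LYP-D3(BJ)/def2-SVP, M06-2X/6-311+G(d,p)//B3LYP-D3(BJ)/def2-SVP raises the barrier, counted from the separated molecules, by 5.7 kcal/mol; both barriers are in electronic energy in the gas phase. For the third, set against B3LYP-D3(BJ)/def2-SVP, M06-2X/def2-TZVP//B3LYP-D3(BJ)/def2-SVP raises the barrier, counted from the separated molecules, by 10.1 kcal/mol; both barriers are in electronic energy in the gas phase. For the fourth, set against B3LYP-D3(BJ)/def2-SVP, PBE0-D3(BJ)/def2-SVP//B3LYP-D3(BJ)/def2-SVP moves the barrier, counted from the separated molecules, by 0.2 kcal/mol: the two values count as about the same; both barriers are in electronic energy in the gas phase.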